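In `C[C:9](C)=[S+:6][O-:1].COC(OC)[C:3]#[CH:4]>>COC(OC)[C:3]1=[CH:4][C:9](C)(C)[S:6][O:1]1`, which atoms become bonded, what sits at each of them, and how does this step stand among others of its class?

The sulfine `C[C:9](C)=[S+:6][O-:1]` carries two methyl groups on C9, which is doubly bonded to S6; S6 in turn holds O1, and the drawing puts a formal positive charge on S6 and a formal negative charge on O1. The alkyne `COC(OC)[C:3]#[CH:4]` has a hydrogen on C4, at the open end of its triple bond, while C3 bears a carbon that holds two methoxy groups and one hydrogen. The product `COC(OC)[C:3]1=[CH:4][C:9](C)(C)[S:6][O:1]1` is one neutral molecule with a ring of five atoms: C3, C4, C9, S6 and O1. As drawn, from left to right, this step is a 1,3-dipolar cycloaddition of a sulfine (a thiocarbonyl oxide) to an alkyne.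

Two bonds form and none breaks. C9-C4 is a new bond, joining the carbon with the two methyl groups to the alkyne carbon that bears hydrogen. O1-C3 is the other new bond, joining the oxygen to the alkyne carbon that bears the methoxy-substituted carbon. C9-S6 drops to a single bond, and the formal charges on S6 and O1 are gone. The ring has its double bond between C3 and C4, where the alkyne has its triple bond.

Reaction energies are differences between the separate, relaxed molecules of the two sides; one set of geometries, optimised at B3LYP-D3(BJ)/def2-SVP, serves both levels; all energies are electronic energies in the gas phase. This step's reaction energy reads -63.2 kcal/mol at B3LYP-D3(BJ)/def2-SVP and -44.2 kcal/mol at B3LYP-D3(BJ)/def2-TZVP, a shift of +19.0 kcal/mol. Within the class, over 679 counted steps, shifts run from +17.7 kcal/mol to +20.7 kcal/mol in eight cases of ten, with a median of +19.0 kcal/mol; among those counted, this step lies inside that span. With a further step of this class in hand, the reaction energy at B3LYP-D3(BJ)/def2-TZVP is estimated as the one at B3LYP-D3(BJ)/def2-SVP plus 19.0 kcal/mol, with a margin of 1.7 kcal/mol (how far the span above reaches from its median); such a margin covers the move from one level to the other and says nothing of the error left at the second. On this step -63.2 kcal/mol plus 19.0 kcal/mol gives -44.2 kcal/mol, which is the value computed at B3LYP-D3(BJ)/def2-TZVP to the tenth.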